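`C[n:8]1[n:3][c:6](-c2ccccc2F)[o:2][c:1]1=O`

A methyl group sits on N8 and a phenyl group on C6, and that phenyl ring bears fluorine on the carbon next to its point of attachment: `C[n:8]1[n:3][c:6](-c2ccccc2F)[o:2][c:1]1=O>>C[N-:8][N+:3]#[C:6]c1ccccc1F.O=[C:1]=[O:2]`.

As drawn, from left to right, this step is a loss of carbon dioxide from a 1,3,4-oxadiazol-2(3H)-one to a nitrile imine.

What makes up the ring of the reactant? It has five atoms, running N8, N3, C6, O2, C1, with C1 also bonded to N8. N8 and N3 are direct neighbours, and C1 stands between O2 and N8 and carries a carbonyl oxygen outside the ring.

Which bonds are lost? Two break: C6-O2 and N8-C1. The ring opens at both, and its atoms part into two molecules.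

What does each molecule contain? C1 leaves with O2 and the carbonyl oxygen as carbon dioxide, where C1-O2 rises to a double bond. N8, N3 and C6 make up an open chain, drawn with a triple bond at C6-N3, a positive formal charge on N3 and a negative formal charge on N8.

Each barrier stands above the reactant at its lowest located minimum; the geometries are those optimised in the gas phase, and a solvent model enters by single-point energies on them; all barriers rest on electronic energies from B3LYP-D3(BJ)/def2-SVP.

For this step a barrier of 53.0 kcal/mol in the gas phase stands beside one of 51.6 kcal/mol in a conductor-like polarizable continuum model of toluene, and the shift is -1.4 kcal/mol.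

With 111 steps of this class counted, eight of ten shifts lie from -2.8 kcal/mol to -1.4 kcal/mol, around a median of -2.1 kcal/mol; this step is one of the counted; it lies at the upper edge of that span.

Should a further step of the class come up, take 2.1 kcal/mol off its barrier in the gas phase to estimate the one in the conductor-like model of toluene; the margin on that is 0.7 kcal/mol (so far does the span reach from its median); the margin tells how well the one medium's barrier can stand in for the other's, nothing on the continuum model's accuracy.

With this step's own numbers the rule reads 53.0 kcal/mol less 2.1 kcal/mol, or 50.9 kcal/mol; computed in the conductor-like model of toluene, the barrier is 51.6 kcal/mol; the two lie 0.7 kcal/mol apart, inside the margin; with nothing taken off the gap would be 1.4 kcal/mol.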